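Which bonds have to be made and broken in `c1cc([C:5]#[CH:2])co1.C[BH:1]C>>C[B:1](C)/[CH:2]=[CH:5]/c1ccoc1`, and between which named atoms?

The step drawn here, read from left to right, is a hydroboration of an alkyne by a free monomeric borane, boron and hydrogen adding to one side over four centres.

Two bonds are new on the product side, C2-B1 and C5-H1, and one is gone, B1-H1. Take the left side of the drawing. One molecule there is an ethynylfuran: a five-membered furan ring of four carbons and one oxygen, with an ethynyl group on the ring carbon next but one to the oxygen. The inner alkyne carbon, C5, is bonded to that ring carbon, and the outer one, C2, ends the chain and bears one hydrogen. C2-C5 is drawn as a triple bond. The other molecule is dimethylborane: B1 carries two methyl groups and H1, three substituents in all, and is drawn neutral. The right side holds one molecule, an alkenylborane. H1 passes from B1 to C5. C2 carries B1 and one hydrogen, and C5 carries the furan ring and the former H1. C2-C5 is drawn as a double bond in this product. As drawn, the dimethylboryl group on C2 and the furan ring on C5 stand on opposite sides of that double bond, with B1 and H1 on one side.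

The comparison is of electronic energies in the gas phase; one set of geometries, optimised at B3LYP-D3(BJ)/def2-SVP, serves both levels; reaction energies are differences between the separate, relaxed molecules of the two sides. For this step the calculation gives a reaction energy of -56.5 kcal/mol at B3LYP-D3(BJ)/def2-SVP and of -52.5 kcal/mol at B3LYP-D3(BJ)/def2-TZVP; that is a shift of +4.0 kcal/mol. Within the class, over 104 counted steps, the same change of level shifts the reaction energy by +4.4 kcal/mol in the median, by +4.0 kcal/mol to +5.3 kcal/mol in eight of ten; among those counted, this step lies at the lower end of that span. For a further step of this class, the reaction energy at B3LYP-D3(BJ)/def2-TZVP is estimated as the one at B3LYP-D3(BJ)/def2-SVP plus 4.4 kcal/mol, give or take 0.9 kcal/mol (how far the span above reaches from its median); the margin is on the shift between the two levels alone, not on how accurate either level is. Worked on this step, -56.5 kcal/mol plus 4.4 kcal/mol makes -52.1 kcal/mol, against -52.5 kcal/mol at B3LYP-D3(BJ)/def2-TZVP; the difference, 0.4 kcal/mol, is inside the margin.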